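The reactant is an allyl vinyl ether: one oxygen atom joins a vinyl group that carries a tert-butyl group to a methylene group, which continues into a methyl-substituted double bond. The labelled reaction is `CC(C)(C)/[CH:8]=[CH:5]/[O:7][CH2:4]/[CH:3]=[CH:1]/C>>CC(C)(C)[C@@H:8]([C@@H:1](C)[CH:3]=[CH2:4])[CH:5]=[O:7]`. In the drawing C8-C1 forms and O7-C4 breaks, and the product is an aldehyde with a terminal vinyl group. The reacting atoms form a ring of six atoms at the transition state, in a boat shape.

Bond by bond, the Wiberg order (IAO basis, at B3LYP-D3(BJ)/def2-SVP) at the reactant end of the path, then at the transition state, then at the product end: C8-C1 0.00, 0.31, 0.97; O7-C4 0.94, 0.29, 0.00; C5-O7 1.07, 1.49, 1.92; C4-C3 1.02, 1.51, 1.98; C8-C5 1.82, 1.43, 0.98; C3-C1 1.92, 1.44, 1.01. O7-C4 is the bond between the ether oxygen and the methylene carbon, and C8-C1 joins the carbon next to the tert-butyl group to the carbon that bears the methyl group; among the bonds that form or break the one furthest along at the transition state is O7-C4, which breaks, at 69% of its change in bond order; the one least far along is C8-C1, which forms, at 32%.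

The IAO charges on the labelled atoms, at B3LYP-D3(BJ)/def2-SVP, in e, again at the reactant end of the path, the transition state and the product end: C8 -0.23, -0.19, -0.15; C5 0.05, 0.16, 0.26; O7 -0.33, -0.44, -0.38; C4 -0.04, -0.15, -0.29; C3 -0.16, -0.17, -0.12; C1 -0.12, -0.07, -0.09. C4 is the methylene carbon of the reactant and the terminal alkene carbon of the product, and O7 is the ether oxygen that ends as the aldehyde oxygen; the two largest shifts toward negative charge among the labelled atoms on the way to the transition state are C4's and O7's: 0.11 e and 0.11 e. C5 is the vinyl carbon bonded to the oxygen, the carbonyl carbon of the product, and on the way to the transition state C5 has become more positive by 0.11 e: the largest such shift among the labelled atoms. By the transition state about half of the shift in charge on the labelled atoms has taken place. Added up over the changing bonds that end at one atom, the Wiberg orders at the reactant end of the path, at the transition state and at the product end come to: C4 (O7-C4 and C4-C3): 1.96, 1.80, 1.98, lowest at the transition state; O7 (O7-C4 and C5-O7): 2.01, 1.78, 1.92, lowest at the transition state; C5 (C5-O7 and C8-C5): 2.89, 2.92, 2.90, the same within 0.10 at all three. For the passage through the six-membered boat ring the calculation gives a barrier in electronic energy above the reactant at its lowest located minimum at ωB97M-V/def2-TZVP//B3LYP-D3(BJ)/def2-SVP in the gas phase that comes to 40.3 kcal/mol.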